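Groups first, in `[CH2:3]=[NH+:2][CH2-:4].COC[C:9]#[CH:7]>>COC[C:9]1=[CH:7][CH2:3][NH:2][CH2:4]1`: the methoxymethyl group on C9 is the one substituent on a reacting carbon. C7 bears a single hydrogen, C3 and C4 carry two hydrogens each, and N2, between them, has a hydrogen of its own. The first molecule is a chain of three heavy atoms: C3 is double-bonded to N2, which carries the positive charge, and N2 is singly bonded to C4, which carries the negative charge. The second molecule is an alkyne with C7 and C9 joined by the triple bond, and its ether oxygen is one carbon away from C9. Each end of the chain attaches to one alkyne carbon: C3-C7 forms and C4-C9 forms in the same step, while C3-N2 drops to a single bond and C7-C9 drops to a double bond. The product has a new ring of five atoms, made up of N2, C3, C7, C9 and C4. In it, N2 is a neutral amine nitrogen with its hydrogen, and C4 is a neutral methylene.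

For this reaction's class there is a card (the numbers of one class's reactions, counted together), made from 39 reactions that we computed ourselves; as drawn, each is a 1,3-dipolar cycloaddition of an azomethine ylide to an alkyne; all of them pair an azomethine ylide with a terminal alkyne; where a reaction has more than one path, the card counts the one that bonds the substituted carbon of the alkyne to an unsubstituted carbon end of the dipole; in all they have 7 to 11 non-hydrogen atoms. The setting: electronic energy, ωB97M-V/def2-TZVP//B3LYP-D3(BJ)/def2-SVP, the gas phase; a barrier is measured from the separated molecules. -0.1 kcal/mol is the card's median barrier, and -2.4 kcal/mol to 1.9 kcal/mol holds eight of ten of its barriers. On its own members, one left out at a time, the card's estimate errs by 1.7 kcal/mol on the mean and stays within two kcal/mol for 69% of them. This reaction's own estimate, made without it, is -0.1 kcal/mol. Computed for this reaction itself, the barrier is -0.7 kcal/mol. Counted from the separated molecules this barrier is negative: the two first bind to a complex, and the saddle point still lies below where they started. This reaction's barrier falls inside the span of eight of ten of the card's barriers. The estimate missed by 0.6 kcal/mol, too high; that is smaller than the card's mean error of 1.7 kcal/mol. The card tells the two forming bonds by their length: in each of its reactions the shorter one and the longer one; at the saddle point, the shorter forming bond (C3-C7 here) spans 2.39 Å to 2.53 Å over the card's middle eight tenths, is estimated at 2.51 Å and calculated at 2.52 Å; the longer forming bond (C4-C9 here) spans 2.51 Å to 2.66 Å over the card's middle eight tenths, is estimated at 2.55 Å and calculated at 2.55 Å.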